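`c1ccc([CH:2]=[N+:5]=[N-:4])cc1.FC(F)(F)[C:1]#[CH:8]>>FC(F)(F)[C:1]1=[CH:8][N:4]=[N:5][C@@H:2]1c1ccccc1`

`COc1ccc([CH:2]=[N+:5]=[N-:4])cc1.FC(F)(F)[C:1]#[CH:8]>>COc1ccc([C@H:2]2[N:5]=[N:4][CH:8]=[C:1]2C(F)(F)F)cc1`

Taken from left to right as drawn, the one reaction is a 1,3-dipolar cycloaddition of a diazo compound to an alkyne and so is the other.

The phenyl member and the 4-methoxyphenyl member share the same alkyne on the left-hand side, with the trifluoromethyl group on C1 and a hydrogen on C8. Each also has a diazo compound on that side, in which C2 carries one hydrogen and an aryl group and is joined through N5 to the end nitrogen N4, with a formal positive charge on N5 and a formal negative charge on N4. The right-hand side of each reaction holds one molecule with no formal charges, built around a five-membered ring of C1, C8, N4, N5 and C2. This molecule has two bonds that the left-hand side lacks: C2-C1 forms and N4-C8 forms. C2-N5 drops to a single bond. C1-C8, drawn triple on the left-hand side, is drawn double on the right-hand side. No link between two atoms is gone. The one group that is changed is the aryl group on C2: phenyl in the phenyl member, 4-methoxyphenyl in the 4-methoxyphenyl member. On each side, this group sits directly on C2, an atom whose bonds change. The methoxy group that sets the two members apart sits further off, at the ring position opposite the carbon bonded to C2, and the phenyl member has a hydrogen there.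

Reactants and products keep their gas-phase structures, and the solvent model is applied to these in a single-point calculation; what is compared throughout is the electronic reaction energy at B3LYP-D3(BJ)/def2-SVP; right-hand side less left-hand side, taken between the separate, relaxed molecules of the two sides: that is either member's reaction energy; a difference of 1.0 kcal/mol or less is too close to call; above that, the lower reaction energy is the more negative or less positive one.

For the reaction energy in the gas phase the calculation returns -54.5 kcal/mol for the phenyl member and -55.6 kcal/mol for the 4-methoxyphenyl member; the two differ by 1.1 kcal/mol, with the 4-methoxyphenyl member the lower.

In a conductor-like polarizable continuum model of acetonitrile the phenyl member shows a reaction energy of -55.4 kcal/mol, the 4-methoxyphenyl member one of -56.8 kcal/mol: the 4-methoxyphenyl member is lower in reaction energy by 1.4 kcal/mol.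

The 4-methoxyphenyl member's reaction energy less the phenyl member's equals the energy of an exchange on paper, in which the 4-methoxyphenyl member's reaction runs forwards and the phenyl member's backwards.

The step from the gas phase to the conductor-like model of acetonitrile changes the reaction energy of the phenyl member by -0.9 kcal/mol and that of the 4-methoxyphenyl member by -1.2 kcal/mol; the difference reads -1.1 kcal/mol in the gas phase and -1.4 kcal/mol in the conductor-like model of acetonitrile and so changes by 0.3 kcal/mol.

Within the class (329 counted pairs from 315 reactions), the median sizes are 1.0 kcal/mol for the shift of a reaction energy and 0.6 kcal/mol for the change of a difference; in eight pairs out of ten the change stays at 1.6 kcal/mol or less; of 261 pairs with a lower member in the gas phase, that member is still the lower in the conductor-like model of acetonitrile in 227, the other one in none, and the call is too close in 34; this pair was itself counted.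

For a pair of the class that was not counted, take the difference as it stands in the gas phase and use that value in the conductor-like model of acetonitrile: eight pairs out of ten stay within 1.6 kcal/mol; in 227 of the 261 ranked pairs the lower member stays the same; one reaction energy alone shifts by 1.0 kcal/mol in the median, more than the 0.6 kcal/mol of a difference but short of double; the 1.6 kcal/mol reflects how the differences scatter, not how accurate the continuum model is.

Held against that rule, this pair's difference changes by 0.3 kcal/mol, within the rule's 1.6 kcal/mol; the 4-methoxyphenyl member stays the lower member, in the gas phase and in the conductor-like model of acetonitrile.

How often such an estimate holds was counted on some computed cases of the class; for further cases it may hold less often.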